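`O=[S@:2]1[CH2:8][CH:6]=[CH:7][C@H:5](Cc2ccccc2)[O:1]1`

The ring I look at runs O1, S2, C8, C6, C7, C5 and back to O1, six atoms in the left-hand molecule of this reaction: `O=[S@:2]1[CH2:8][CH:6]=[CH:7][C@H:5](Cc2ccccc2)[O:1]1>>O=[S:2]=[O:1].c1ccc(C/[CH:5]=[CH:7]\[CH:6]=[CH2:8])cc1`. As drawn, from left to right, this step is a retro-hetero-Diels-Alder loss of sulfur dioxide from a sultine to a diene. In the sultine, S2 carries the ring oxygen O1, the ring methylene C8 and, outside the ring, a doubly bonded oxygen. C8 is joined to C6, a double bond links C6 to C7, and C7 is joined to C5. C5 bears one hydrogen and a benzyl group, and it is bonded to O1. S2 and C5 are both drawn as stereocentres. Two ring bonds break, C8-S2 and C5-O1. C6-C7 drops to a single bond. C8-C6 rises to a double bond, C7-C5 rises to a double bond, and O1-S2 rises to a double bond. The products are sulfur dioxide, in which S2 bears two oxygens and no carbon, and an open-chain diene with C8 as a terminal methylene and the benzyl group on C5, drawn cis to C6 across the new C7-C5 double bond. At the saddle point the reacting atoms form a ring of six atoms, and the shape is endo. The two barriers are taken from the reactant at its lowest located minimum; one level serves throughout, B3LYP-D3(BJ)/def2-SVP, for geometries and harmonic frequencies too; free energies are for an ideal gas at 1 atm, 298.15 K; in this class one molecule passes through the saddle point. Zero-point energy, thermal enthalpy and entropy all change on the way up; the first two changes, and minus the temperature times the third, make the electronic barrier a free energy of activation. This step's barrier: 25.2 kcal/mol in electronic energy, 23.0 kcal/mol in free energy; the correction is -2.2 kcal/mol. Taken alone the entropy term amounts to -0.7 kcal/mol; with one molecule, translation is kept and rotation nearly so, and what changes is vibration. Among 324 steps of this class the correction runs from -2.3 kcal/mol to -1.2 kcal/mol in four cases of five, with -1.9 kcal/mol as its median; the step told here lies inside that range. For a further step of the class: its electronic barrier less 1.9 kcal/mol, margin 0.7 kcal/mol: enough in at least four of five counted steps. The rule's answer for this step is 23.3 kcal/mol, the calculated barrier 23.0 kcal/mol; they part by 0.3 kcal/mol: inside the margin.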